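The frontier orbitals of the two molecules in `CC1(C)CC(=O)[N-:6][N+:3]1=[CH2:7].C[N:5]=[CH2:4]>>CC1(C)CC(=O)[N:6]2[N:3]1[CH2:7][N:5](C)[CH2:4]2` are the place to begin this case. Here partner A is `[CH2:7]=[N+:3]1[N-:6]C(=O)CC1(C)C`, which bears N3, N6 and C7, and partner B is `[CH2:4]=[N:5]C`, which bears C4 and N5. For partner A, the calculation places the HOMO of partner A at -6.1 eV at B3LYP-D3(BJ)/def2-SVP and the LUMO of partner A at -1.5 eV at B3LYP-D3(BJ)/def2-SVP. Partner B has the HOMO of partner B at -6.9 eV at B3LYP-D3(BJ)/def2-SVP and the LUMO of partner B at -0.3 eV at B3LYP-D3(BJ)/def2-SVP. Which pairing of a filled with an empty orbital lies closer in energy? The gap from the HOMO of partner B to the LUMO of partner A at B3LYP-D3(BJ)/def2-SVP, 5.4 eV, is smaller than the gap from the HOMO of partner A to the LUMO of partner B at B3LYP-D3(BJ)/def2-SVP, 5.8 eV. Does charge in fact pass from one partner to the other once the two meet? That question waits for the transition state.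

As drawn, from left to right, this step is a 1,3-dipolar cycloaddition of an azomethine imine to an imine.

The drawn structures settle what has to change. Partner A is a five-membered ring that holds a carbonyl group and a carbon bearing two methyl groups. N6 carries the formal negative charge and is attached to the carbonyl carbon. N3 carries the formal positive charge, is double-bonded to the methylene carbon C7, and is attached to the carbon with the two methyl groups. In partner B, N5 carries a methyl group and is double-bonded to the methylene carbon C4. Two bonds form, C7-N5 and N6-C4, and each joins a carbon of one partner to a nitrogen of the other. C7-N3 drops to a single bond, and N5-C4 drops to a single bond. The product holds two five-membered rings that share a nitrogen-nitrogen bond.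

Several questions remain open. How long are the new contacts at the transition state, and how far have they come? What is left of the two drawn double bonds there? Does anything lie between the two ends of the path?

The charges are IAO charges and the bond orders are of Wiberg's kind, in the IAO basis, at B3LYP-D3(BJ)/def2-SVP. The transition state in question has the exo shape. The optimised structure shows lengths of 2.00 Å for C7-N5 and 2.10 Å for N6-C4 at the transition state. Its forming bonds appear as C7-N5 with a bond order of 0.45 and N6-C4 with a bond order of 0.39. The two bonds drawn double in the reactants stand at C7-N3 with a bond order of 1.38 and N5-C4 with a bond order of 1.51. Across the forming bonds, the two forming bonds have made 42% of their change in bond order on average. The transition state is central, and the path has a single stage.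

Now the question of charge can return. Between the partners, the calculation has a net charge of 0.01 e on partner A at the transition state and a net charge of -0.01 e on partner B at the transition state. Within partner A, the methylene carbon offers a comparison along the path, with a charge of -0.23 e on C7 at the reactant end of the path beside a charge of -0.10 e on C7 at the transition state.

How high is the climb to this structure, and where does the step end? The level is ωB97M-V/def2-TZVP//B3LYP-D3(BJ)/def2-SVP in the gas phase, the energies are given in free energy (low modes after Grimme, 1 M) and a barrier is counted from the complex of the two partners, unless something else is named. The climb comes out as a barrier of 20.1 kcal/mol at ωB97M-V/def2-TZVP//B3LYP-D3(BJ)/def2-SVP in the gas phase, in free energy (low modes after Grimme, 1 M), above the complex of the two partners. The step closes with a reaction energy of -22.4 kcal/mol at ωB97M-V/def2-TZVP//B3LYP-D3(BJ)/def2-SVP in the gas phase, in free energy (low modes after Grimme, 1 M), between the minima at the two ends of the path.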